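`Cl[C:4]([CH:1]=[CH2:5])=[CH2:6].Fc1ccc(C[CH:8]=[O:7])cc1`

One position varies in this series: the group on C4 of the diene, which is chloro, formyl, methyl or trifluoromethyl. The dienes are `C=CC(=C)Cl` for chloro, `C=CC(=C)C=O` for formyl, `C=CC(=C)C` for methyl and `C=CC(=C)C(F)(F)F` for trifluoromethyl, and each meets the same aldehyde, `O=CCc1ccc(F)cc1`. The chloro member, drawn with labels on the reacting atoms, is `Cl[C:4]([CH:1]=[CH2:5])=[CH2:6].Fc1ccc(C[CH:8]=[O:7])cc1>>Fc1ccc(C[C@@H:8]2[CH2:6][C:4](Cl)=[CH:1][CH2:5][O:7]2)cc1`. All four members share the atom labels of this drawing. C5 and C6 are the two terminal methylene carbons of the diene, C1 and C4 are its two inner carbons, and C8 and O7 are the carbon and the oxygen of the aldehyde group.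

Two bonds form in every member: C6-C8 closes onto the aldehyde carbon, and C5-O7 closes onto the aldehyde oxygen. C4-C1 rises to a double bond, while C6-C4, C1-C5 and C8-O7 each drop to a single bond. The product ring has six members, with O7, C5, C1, C4, C6 and C8 in that sequence around it, and its one ring double bond lies between C1 and C4. At the transition state of each member, the reacting atoms form a ring of six atoms. In the chloro product, `Fc1ccc(C[C@@H:8]2[CH2:6][C:4](Cl)=[CH:1][CH2:5][O:7]2)cc1`, chlorine stays on C4, and the formyl, methyl and trifluoromethyl products, `O=C[C:4]1=[CH:1][CH2:5][O:7][C@H:8](Cc2ccc(F)cc2)[CH2:6]1`, `C[C:4]1=[CH:1][CH2:5][O:7][C@@H:8](Cc2ccc(F)cc2)[CH2:6]1` and `Fc1ccc(C[C@H:8]2[CH2:6][C:4](C(F)(F)F)=[CH:1][CH2:5][O:7]2)cc1`, carry their groups on the same ring atom. The side chain on C8, with its fluorinated benzene ring, is the same in all four members.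

The varied group is bonded to C4, and C4 forms no new bond of its own. This carbon stands in the new ring, directly bonded to C6 and to C1. C6 lies one bond from the substituted carbon, and C5 lies two bonds from it, reached through C1. Seen from the group, the two new bonds stand in different places: one begins on a direct neighbour of C4, the other one atom beyond.

As drawn, the four groups fall into two sets by the atom attached to C4. The chloro group attaches through chlorine, the other three through carbon. Among those three, the attached carbon bears a doubly bonded oxygen and a hydrogen in the formyl group, three hydrogens in the methyl group and three fluorines in the trifluoromethyl group. The formyl group alone brings a carbon-oxygen double bond of its own, attached to the diene at C4. Across the series, the drawings keep the ring size, the atoms that take up the new bonds and the place of the group.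

Three questions are open. How high is the barrier in each member? Does the reaction energy change along with it? And what do the two new bonds look like at the transition state of each member?

Unless the sentence names something else, read every energy as electronic energy at ωB97M-V/def2-TZVP on geometries from B3LYP-D3(BJ)/def2-SVP in the gas phase and every barrier as measured from the separated molecules. The chloro and formyl dienes stand side by side here: the barrier in electronic energy above the separated molecules at ωB97M-V/def2-TZVP//B3LYP-D3(BJ)/def2-SVP in the gas phase for the formyl member, 22.2 kcal/mol, is lower than that for the chloro member, 23.3 kcal/mol. For the other two dienes, the barrier in electronic energy above the separated molecules at ωB97M-V/def2-TZVP//B3LYP-D3(BJ)/def2-SVP in the gas phase for the methyl member, 24.6 kcal/mol, and that for the trifluoromethyl member, 23.8 kcal/mol, are about the same. The calculation places the four barriers within a range of 2.4 kcal/mol between the lowest and the highest value of the barrier in electronic energy above the separated molecules at ωB97M-V/def2-TZVP//B3LYP-D3(BJ)/def2-SVP in the gas phase in the series.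

Does the reaction energy change from member to member along with the barrier? In rising order of the reaction energy in electronic energy between the separate, relaxed molecules of the two sides at ωB97M-V/def2-TZVP//B3LYP-D3(BJ)/def2-SVP in the gas phase: the formyl member, -32.7 kcal/mol, and the trifluoromethyl member, -32.0 kcal/mol, about the same; the chloro member, -29.8 kcal/mol, and the methyl member, -29.2 kcal/mol, about the same.

Attention now turns to the geometry at the transition state. How long is the new bond C6-C8 in each member? In rising order of the length of C6-C8 at the transition state: the formyl member, 2.01 Å, and the methyl member, 2.03 Å, about the same; the chloro member, 2.07 Å, and the trifluoromethyl member, 2.09 Å, about the same. Among the four members, in two of the three pairs that differ in both, the lower barrier in electronic energy above the separated molecules at ωB97M-V/def2-TZVP//B3LYP-D3(BJ)/def2-SVP in the gas phase goes with the shorter C6-C8 distance at the transition state, in the other one with the longer: the two do not go one way together; in one further pair the barrier differs though that distance does not. Now the distance C5-O7. In rising order of the length of C5-O7 at the transition state: the trifluoromethyl member, 1.98 Å, and the chloro member, 2.01 Å, about the same; the methyl member, 2.07 Å, and the formyl member, 2.09 Å, about the same. Among the four members, in two of the three pairs that differ in both, the lower barrier in electronic energy above the separated molecules at ωB97M-V/def2-TZVP//B3LYP-D3(BJ)/def2-SVP in the gas phase goes with the longer C5-O7 distance at the transition state, in the other one with the shorter: the two do not go one way together; in one further pair the barrier differs though that distance does not. Bond orders are Wiberg bond orders in the IAO basis, at B3LYP-D3(BJ)/def2-SVP.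

How far has each new bond come at the transition state of each member? For the chloro diene, C6-C8 stands at 46% of its change in bond order at the transition state of the chloro member, and C5-O7 stands at 36% of its change in bond order. With the formyl diene, C6-C8 stands at 48% of its change in bond order at the transition state of the formyl member, and C5-O7 stands at 33% of its change in bond order. For this member in particular, at the transition state of the formyl member, C6-C8 is further along than C5-O7. Turning to the methyl diene, C6-C8 stands at 49% of its change in bond order at the transition state of the methyl member, and C5-O7 stands at 34% of its change in bond order. With the trifluoromethyl diene, C6-C8 stands at 44% of its change in bond order at the transition state of the trifluoromethyl member, and C5-O7 stands at 39% of its change in bond order. Over the whole series, the transition state is central in all four members.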